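Notes to self on the hydroxy imine rearrangement `[H]/[N:2]=[CH:4]/[CH:3](NN)[OH:6]>>NN[C:3](=[O:6])[CH2:4][NH2:2]`.

Start with what the drawing shows. The reactant `[H]/[N:2]=[CH:4]/[CH:3]([OH:6])NN` has a carbon, C3, that carries four different things: a hydroxyl group (O6 with H6), a hydrazino group, the hydrogen H3, and the neighbouring carbon C4. C4 is the carbon of an imine whose nitrogen is N2. The product `[NH2:2][CH2:4][C:3](=[O:6])NN` has a carbonyl group at C3, still bearing the hydrazino group, next to a methylene carbon C4 with an amino group on it. Two hydrogens have to move. O6-H6 breaks and N2-H6 forms. C3-H3 breaks and C4-H3 forms. C3-O6 rises to a double bond, and C4-N2 drops to a single bond. At the transition state the reacting atoms form a ring of six atoms.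

What would one expect from the structures alone? The forecaster reasoned that the two hydrogen motions differ in kind. The move of H6 from oxygen to nitrogen was thought to be an easy proton transfer that should start the reaction. The forecaster argued that this transfer would put negative charge on O6 and make C4 hungry for electrons, so that H3 would then shift as a hydride across to C4. It expected this shift to be the harder part and to carry the cost of the barrier. The forecaster pictured an uneven path that would fall into two recognisable phases around one saddle point. The forecaster judged that the reorganisation of two hydrogens would keep the transition state in the middle. For the height, it reasoned that an uncatalysed hydride shift of this kind should be expensive.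

Conventions, so I can read the numbers later: by bond order is meant the Wiberg bond order in the IAO basis, and energies are given in electronic energy at B3LYP-D3(BJ)/def2-SVP in the gas phase, unless something else is named, and a barrier is counted from the minimum at the reactant end of the path.

Now along the path, from the reactant end. The thing to look at near the start is where H6 stands between O6 and N2, and whether H3 is still with C3. 2% into the stretch of the path in which the bonds change, the electronic energy at B3LYP-D3(BJ)/def2-SVP in the gas phase stands at 6.0 kcal/mol above the minimum at the reactant end of the path; C4-H3 is 2.08 Å long (bond order 0.01), N2-H6 is 1.64 Å long (0.16), C3-H3 is 1.13 Å long (0.87), O6-H6 is 1.00 Å long (0.71).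

Next, go to the top of the profile and check the same four bonds again, the H6 pair against the H3 pair. 49% into that stretch the energy stands at 31.1 kcal/mol; C4-H3 is 1.82 Å long (bond order 0.16), N2-H6 is 1.06 Å long (0.76), C3-H3 is 1.23 Å long (0.65), O6-H6 is 1.81 Å long (0.12).

Where is the saddle point on this scale? The transition state lies at 51% of the stretch of the path in which the bonds change. On its position, the blind forecast that the transition state would be central holds: judged by how far the bond changes have come, the transition state is central.

Do the two hydrogens travel as a pair or in turn? For the H6 pair, along the path O6-H6 and N2-H6 change together. The midpoints give the timing: N2-H6 reaches half of its change at 23% of the stretch of the path in which the bonds change, and C4-H3 reaches half of its change at 73% of that stretch. As to the sequence, the blind forecast that N2-H6 would change before C4-H3 along the path holds: along the path N2-H6 changes before C4-H3. The forecast that the path would run in two stages does not hold: the path has a single stage.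

How high is the climb? The path itself shows a barrier in electronic energy above the minimum at the reactant end of the path at B3LYP-D3(BJ)/def2-SVP in the gas phase that comes to 31.1 kcal/mol. A single-point check on the same geometries yields a barrier in electronic energy above the minimum at the reactant end of the path at ωB97M-V/def2-TZVP//B3LYP-D3(BJ)/def2-SVP in the gas phase that comes to 34.3 kcal/mol. For the height, the blind forecast of 38.0 kcal/mol for the barrier in electronic energy above the minimum at the reactant end of the path at B3LYP-D3(BJ)/def2-SVP in the gas phase lies 6.9 kcal/mol over the calculated value.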